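The two partners are `[H]/[N:1]=[CH:3]/C=C` and `C=[CH:8][CH2:5][NH2:9]`. In the first, the imine carbon C3 carries a vinyl group and is doubly bonded to N1, which bears one hydrogen. In the second, the methylene carbon C5 sits between the vinyl carbon C8 and the amino nitrogen N9, and H9 is one of the hydrogens on N9. The products are `[NH:9]=[CH2:5]` and `C=C[CH:3]([NH2:1])[CH:8]=C`. Reading one side against the other gives the list of changes. C8-C3 forms and H9-N1 forms. C5-C8 breaks and N9-H9 breaks. C5-N9 rises to a double bond, and C3-N1 drops to a single bond. The vinyl group that stood on C5 ends on C3, which then carries two vinyl groups and an amino group. The six atoms N1, H9, N9, C5, C8 and C3 close a ring of six at the transition state.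

From the structures alone one would expect a costly step. The forecaster reasoned that a carbon-carbon single bond has to be cut, and it reasoned that the first partner gives up the conjugation between its imine and its vinyl group. The forecaster judged the balance of bonds made and lost to be about even or somewhat unfavourable, so the saddle point should come late. The forecaster thought the hand-over of hydrogen between the two nitrogen atoms the easy motion, so H9-N1 was expected to change before C5-C8. No intermediate was expected, and the path should run in one stage.

Two conventions are needed for the walk along the path. For the energies, what follows is electronic energy at B3LYP-D3(BJ)/def2-SVP in the gas phase wherever nothing else is named, with each barrier counted from the complex of the two partners. For the bonds, bond orders are Wiberg bond orders in the IAO basis and charges are IAO charges.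

The place to look at the reactant end is the ring of reacting atoms, where H9 still belongs to N9 and C8 to C5: 2% into the stretch of the path in which the bonds change, the electronic energy at B3LYP-D3(BJ)/def2-SVP in the gas phase stands at 22.3 kcal/mol above the complex of the two partners; C8-C3 is 2.42 Å long (bond order 0.06), H9-N1 is 1.76 Å long (0.10), C5-C8 is 1.56 Å long (0.97), N9-H9 is 1.02 Å long (0.82).

What to look at next is the hydrogen between the two nitrogen atoms and the vinyl carbon between its two carbon neighbours, at the top of the profile: 47% into that stretch the energy stands at 64.4 kcal/mol; C8-C3 is 2.01 Å long (bond order 0.48), H9-N1 is 1.12 Å long (0.64), C5-C8 is 1.86 Å long (0.59), N9-H9 is 1.49 Å long (0.28). Where does the saddle point lie? By the computed path, the transition state lies at 47% of the stretch of the path in which the bonds change. As for its position, the blind forecast that the transition state would be late does not hold: judged by how far the bond changes have come, the transition state is central.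

How do the two bonds to H9 behave relative to each other? In the calculation, along the path N9-H9 and H9-N1 change together. The pair made up of the new bond to hydrogen and the carbon-carbon bond being cut is another matter. The blind forecast that H9-N1 would change before C5-C8 along the path has the numbers leaning in its favour: they put H9-N1 ahead at the transition state, though not by enough on every measure for a firm call. On the number of stages, the forecast that the path would run in one stage holds: the path has a single stage.

There remains the height of the climb. The path's own profile yields a 64.4 kcal/mol barrier in electronic energy above the complex of the two partners at B3LYP-D3(BJ)/def2-SVP in the gas phase. A single-point energy on the same geometries gives a 72.7 kcal/mol barrier in electronic energy above the complex of the two partners at ωB97M-V/def2-TZVP//B3LYP-D3(BJ)/def2-SVP in the gas phase. Against the former value, the blind forecast of 45.0 kcal/mol for the barrier in electronic energy above the complex of the two partners at B3LYP-D3(BJ)/def2-SVP in the gas phase came out 19.4 kcal/mol too low.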